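I start with the structure, `N#C[C:5](/[CH:9]=[CH:2]\[CH:4]=[CH2:6])=[CH2:1]`. The cyano group sits on C5. C5 also carries the terminal methylene C1 and is bonded to C9. From C9 the chain runs through C2 and C4 to the other terminal methylene, C6. I count three double bonds in a row along six carbons, and the two ends are C1 and C6.

Now the product, `N#C[C:5]1=[CH:9][CH:2]=[CH:4][CH2:6][CH2:1]1`. C6 and C1 are joined there, so a six-membered ring has closed. C6-C1 forms. That is the one new bond. The rest is a reshuffle along the chain. C6-C4 drops to a single bond. C4-C2 rises to a double bond. C2-C9 drops to a single bond. C9-C5 rises to a double bond. C5-C1 drops to a single bond. The cyano group stays on C5 and is untouched as drawn. Nothing leaves and nothing arrives; it is one molecule on each side.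

I commit to that bookkeeping. Now the energies. How high is the climb to the saddle point? What does ring closure give back? And how much do these numbers move when the functional or the basis set is changed while the structures stay as optimised? I need a convention before any number: barriers are counted from the reactant at its lowest located minimum; unless something else is named they are given in electronic energy, in the gas phase, at B3LYP-D3(BJ)/def2-SVP.

At the level of the geometries themselves, the calculation gives a barrier of 24.6 kcal/mol in electronic energy above the reactant at its lowest located minimum at B3LYP-D3(BJ)/def2-SVP in the gas phase. For the whole step it gives a reaction energy of -21.8 kcal/mol in electronic energy between the separate, relaxed molecules of the two sides at B3LYP-D3(BJ)/def2-SVP in the gas phase.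

Next I change the functional and keep the basis set. The calculation gives a barrier of 26.0 kcal/mol in electronic energy above the reactant at its lowest located minimum at ωB97M-V/def2-SVP//B3LYP-D3(BJ)/def2-SVP in the gas phase. Against the starting value, going from B3LYP-D3(BJ)/def2-SVP to ωB97M-V/def2-SVP//B3LYP-D3(BJ)/def2-SVP, in electronic energy in the gas phase, raises the barrier, counted from the reactant at its lowest located minimum, by 1.4 kcal/mol. The step itself comes out with a reaction energy of -26.9 kcal/mol in electronic energy between the separate, relaxed molecules of the two sides at ωB97M-V/def2-SVP//B3LYP-D3(BJ)/def2-SVP in the gas phase.

Then the two levels with the other basis set. I take them one functional at a time. The calculation gives a barrier of 23.5 kcal/mol in electronic energy above the reactant at its lowest located minimum at PBE0-D3(BJ)/def2-TZVP//B3LYP-D3(BJ)/def2-SVP in the gas phase. Here going from B3LYP-D3(BJ)/def2-SVP to PBE0-D3(BJ)/def2-TZVP//B3LYP-D3(BJ)/def2-SVP, in electronic energy in the gas phase, lowers the barrier, counted from the reactant at its lowest located minimum, by 1.1 kcal/mol. Beside it stands a reaction energy of -25.1 kcal/mol in electronic energy between the separate, relaxed molecules of the two sides at PBE0-D3(BJ)/def2-TZVP//B3LYP-D3(BJ)/def2-SVP in the gas phase.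

One level remains. The calculation gives a barrier of 26.7 kcal/mol in electronic energy above the reactant at its lowest located minimum at ωB97X-D/def2-TZVP//B3LYP-D3(BJ)/def2-SVP in the gas phase. In this case going from B3LYP-D3(BJ)/def2-SVP to ωB97X-D/def2-TZVP//B3LYP-D3(BJ)/def2-SVP, in electronic energy in the gas phase, raises the barrier, counted from the reactant at its lowest located minimum, by 2.1 kcal/mol. For the ring closure as a whole the calculation gives a reaction energy of -23.9 kcal/mol in electronic energy between the separate, relaxed molecules of the two sides at ωB97X-D/def2-TZVP//B3LYP-D3(BJ)/def2-SVP in the gas phase.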